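Student: In this fragmentation, which of the bonds around the four reacting carbons changes where along the path, and how high is the climb?

Tutor: Start with what the drawing shows. The reactant is `[H]/N=[C:8](\[C:7](=C)C)[CH2:6][C:5](=O)CN`. C8 is the imine carbon, and it carries two carbon neighbours. One is C7, the inner carbon of an isopropenyl group, which bears a methyl group and a terminal methylene. The other is C6, a methylene that links C8 to C5. C5 is a ketone carbon, and on its other side sits an aminomethyl group. The products are `N=[C:8]=[CH2:6]` and `C=[C:7](C)[C:5](=O)CN`. Reading one side against the other, C5-C7 forms, C6-C5 breaks and C8-C7 breaks, while C6-C8 rises to a double bond. The acyl carbon thus moves from C6 to C7, and C6 and C8 leave as a cumulated pair with the nitrogen. C5, C6, C8 and C7 make up a ring of four atoms at the transition state.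

What would one expect from the structures alone? The forecaster reasoned that a four-membered cyclic exchange of this kind is orbitally unfavourable when synchronous. It reasoned that the amino group is too remote to help and that the methyl on C7 could offer only mild stabilisation. On the sequence, the forecaster pictured the acyl carbon leaning toward C7 as the easiest motion, so that C5-C7 would change before C8-C7. The forecaster argued that the acyl group would have to migrate substantially before the final cleavage, so the transition state should be central. The forecaster concluded that the path would run in two stages around one saddle point, acyl transfer and then rupture.

Now walk the path. Two conventions come in here: energies are given in electronic energy at B3LYP-D3(BJ)/def2-SVP in the gas phase, unless something else is named, and a barrier is counted from the minimum at the reactant end of the path, and by bond order is meant the Wiberg bond order in the IAO basis. Look at the three bonds of the ring at the reactant end of the stretch: at 1% of the stretch of the path in which the bonds change the electronic energy at B3LYP-D3(BJ)/def2-SVP in the gas phase is 28.5 kcal/mol above the minimum at the reactant end of the path, with C5-C7 at 2.28 Å (bond order 0.05), C6-C5 at 1.54 Å (0.94), C8-C7 at 1.56 Å (0.94). The top of the path is what to look for next. The transition state comes at 44% of the stretch of the path in which the bonds change. The calculation finds there a barrier in electronic energy above the minimum at the reactant end of the path at B3LYP-D3(BJ)/def2-SVP in the gas phase that comes to 79.8 kcal/mol. Single-point energies on the same geometries yield a barrier in electronic energy above the minimum at the reactant end of the path at ωB97M-V/def2-TZVP//B3LYP-D3(BJ)/def2-SVP in the gas phase that comes to 83.9 kcal/mol. On the height of the climb, the blind forecast of 52.0 kcal/mol for the barrier in electronic energy above the minimum at the reactant end of the path at B3LYP-D3(BJ)/def2-SVP in the gas phase lies 27.8 kcal/mol under the calculated value. Regarding where the saddle point sits: the blind forecast that the transition state would be central holds: judged by how far the bond changes have come, the transition state is central.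

Do the bonds change as one? Take the link between the methylene and the ketone carbon: along the path C6-C5 lags behind C5-C7. The same bond can be set against the cleavage at the imine carbon, where along the path C6-C5 lags behind C8-C7. For the remaining pair, the blind forecast that C5-C7 would change before C8-C7 along the path stays open: the calculation does not settle it. The forecast that the path would run in two stages does not hold: the path runs in one stage.

Finally, look at the same three bonds near the product end, where the two fragments are coming apart: at 97% of the stretch of the path in which the bonds change the electronic energy at B3LYP-D3(BJ)/def2-SVP in the gas phase is 38.7 kcal/mol above the minimum at the reactant end of the path, with C5-C7 at 1.52 Å (bond order 0.97), C6-C5 at 2.29 Å (0.11), C8-C7 at 2.67 Å (0.01).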